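`N#CC[N:8]=[N+:2]=[N-:5].C[CH:7]=[CH2:9]`

Which bonds have to be made and broken at N8, N5, C7 and C9 in `N#CC[N:8]=[N+:2]=[N-:5].C[CH:7]=[CH2:9]>>C[C@@H:7]1[N:8](CC#N)[N:2]=[N:5][CH2:9]1`? As drawn, from left to right, this step is a 1,3-dipolar cycloaddition of an azide to an alkene. N8-C7 and N5-C9 are the two new bonds on the product side, and no atom loses a partner. N8-N2 drops to a single bond, and C7-C9 drops to a single bond. The azide `N#CC[N:8]=[N+:2]=[N-:5]` is a chain of three nitrogens: N8 carries a cyanomethyl group, N2 in the middle has the formal positive charge, and N5 at the end has the formal negative charge and no substituent. The alkene `[CH2:9]=[CH:7]C` is propene: C7 bears a methyl group and one hydrogen, and C9 is a methylene end. The sole product, the triazoline `C[C@H:7]1[CH2:9][N:5]=[N:2][N:8]1CC#N`, is a ring of five atoms running N8, N2, N5, C9, C7, with no formal charges. In it, N8 has three neighbours: N2, C7 and the cyanomethyl carbon. C7 is a stereocentre. The geometries come from B3LYP-D3(BJ)/def2-SVP and stay the same at both levels; all energies are electronic energies in the gas phase; reaction energies are differences between the separate, relaxed molecules of the two sides. This step's reaction energy is -31.8 kcal/mol at B3LYP-D3(BJ)/def2-SVP and -34.6 kcal/mol at ωB97M-V/def2-TZVP, a shift of -2.8 kcal/mol. In this class, with 636 steps counted, the median shift is -2.8 kcal/mol, with eight of ten between -3.9 kcal/mol and -1.6 kcal/mol; among those counted, this step lies inside that span. For a further step in this class, its reaction energy at B3LYP-D3(BJ)/def2-SVP less 2.8 kcal/mol stands for the one at ωB97M-V/def2-TZVP, with a margin of 1.2 kcal/mol (how far the span above reaches from its median); that margin is on the change of level alone. Worked on this step, -31.8 kcal/mol less 2.8 kcal/mol makes -34.6 kcal/mol: the value at ωB97M-V/def2-TZVP, to the tenth.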